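`CC(=O)N(C)[C:9]1=[C:8](C(F)(F)F)[C@@H:3]2CC[C@H:6]1[C:1]2=[O:5]`

Start with the structures as drawn. A carbonyl carbon, C1, bearing O5, bridges C3 and C6. C3 is bonded to C8, which carries the trifluoromethyl group, and C6 is bonded to C9. C8 and C9 share the double bond of the bicycle. Only the group on C9 differs: the acetyl(methyl)amino member is `CC(=O)N(C)[C:9]1=[C:8](C(F)(F)F)[C@@H:3]2CC[C@H:6]1[C:1]2=[O:5]` and the acetoxymethyl member is `CC(=O)OC[C:9]1=[C:8](C(F)(F)F)[C@H:3]2CC[C@@H:6]1[C:1]2=[O:5]`. What must happen is plain from the two sides of the reaction. C3-C1 and C6-C1 break, and C1 leaves with O5 as carbon monoxide. C3-C8 and C9-C6 rise to double bonds and C1-O5 to a triple bond, while C8-C9 drops to a single bond. What remains is a six-membered ring with two double bonds. The change therefore sits on C9, an atom that itself changes its bonding, and right next to C6, which loses C1.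

Can the structures alone tell what that change does? The forecaster reasoned that the acetoxymethyl group would behave essentially like an alkyl group, its ester kept remote from the alkene by a saturated carbon. The forecaster reasoned that the nitrogen lone pair of the acetyl(methyl)amino group would conjugate with the alkene at C9 and with the developing diene. The forecaster argued that such a donor would raise the alkene pi orbital that would have to mix with the breaking bonds, and, mistakenly, that the trifluoromethyl group on C8 would add a stabilising push-pull arrangement in the product diene; that arrangement belongs to the reactant alkene, and in the diene the groups are only cross-conjugated. The forecaster concluded that the acetyl(methyl)amino member should have the lower barrier, and it guessed a size for the gap.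

Barriers are counted from the reactant at its lowest located minimum; unless something else is named they are given in electronic energy, in the gas phase, at ωB97M-V/def2-TZVP//B3LYP-D3(BJ)/def2-SVP. The blind forecast that the acetyl(methyl)amino member would have the lower barrier does not hold: the barrier in electronic energy above the reactant at its lowest located minimum at ωB97M-V/def2-TZVP//B3LYP-D3(BJ)/def2-SVP in the gas phase for the acetyl(methyl)amino member, 40.4 kcal/mol, is higher than that for the acetoxymethyl member, 37.3 kcal/mol. As for the size of the gap, the blind forecast of 1.5 kcal/mol for the gap by which the acetyl(methyl)amino member would lie below the other, both barriers taken in electronic energy above the reactant at its lowest located minimum at ωB97M-V/def2-TZVP//B3LYP-D3(BJ)/def2-SVP in the gas phase, came out 4.6 kcal/mol too large. Taken from one member to the other, the barrier in electronic energy above the reactant at its lowest located minimum at ωB97M-V/def2-TZVP//B3LYP-D3(BJ)/def2-SVP in the gas phase of the acetyl(methyl)amino member lies 3.1 kcal/mol above that of the acetoxymethyl member.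

What happens at the two saddle points, then? The bond orders are of Wiberg's kind, in the IAO basis and the charges are IAO charges, at B3LYP-D3(BJ)/def2-SVP. The group stands on C9, and C9 is bonded to C6. The bonds to ask about next are C6-C1 and then C3-C1. At the transition state of the acetyl(methyl)amino member, C6-C1 and C3-C1 are about equally far along. And in the other member? C6-C1 and C3-C1 are about equally far along at the transition state of the acetoxymethyl member. Do the two members part company on these bonds, or on the charges of the atoms that hold them? The two members are about the same in the share of its change in bond order that C3-C1 has made, the share of its change in bond order that C6-C1 has made, the charge on C3, the charge on C6 and the charge on C1, all at the transition state. Where on the path does the saddle point stand? The transition state is central in both members.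

Now the end of the step, with the ring and carbon monoxide apart. The reaction energy in electronic energy between the separate, relaxed molecules of the two sides at ωB97M-V/def2-TZVP//B3LYP-D3(BJ)/def2-SVP in the gas phase for the acetoxymethyl member, 8.0 kcal/mol, is lower than that for the acetyl(methyl)amino member, 10.5 kcal/mol. One check remains: how far does the difference in barrier hang on the method? The barrier in electronic energy above the reactant at its lowest located minimum at B3LYP-D3(BJ)/def2-SVP in the gas phase for the acetyl(methyl)amino member, 37.3 kcal/mol, is higher than that for the acetoxymethyl member, 34.8 kcal/mol.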